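The forecaster thought at once of a saturated carbon that would have to wander across a three-carbon frame. What can be read off the drawing before any such reasoning? The reactant `[H]/N=[C:2](/[CH:8]=[CH:5]/N)[CH:6](C)O` has C6, the carbon that bears a methyl group and a hydroxyl group, bonded to the imine carbon C2. C2 is joined to C8, and C8 to C5, the carbon that carries the amino group. In the product `C[CH:6](O)[CH:5](N)[CH:8]=[C:2]=N` the same C6 stands on C5. Thus C6-C2 breaks and C6-C5 forms, and the reacting atoms C6, C2, C8 and C5 make up a ring of four.

The forecaster reasoned that a thermal shift of this kind would have no easy one-step route. It thought that the migrating carbon would have to bridge C2 and C5 through two long and weak partial bonds, and that the orbital pattern of such a shift would be unfavourable. The barrier was therefore expected to approach the cost of a partial homolysis. The forecaster pictured the amino group and the imine nitrogen spreading charge in the bridged structure, and it thought that this would take something off the climb. For the geometry, C6 was expected to stand roughly equidistant from the two termini. The forecaster expected the parting bond to C2 to be stretched from a normal single bond, and it expected the new bond to C5 to be slightly longer, since it thought that bond making would trail bond breaking here. With both bonds expected to be comparably developed, the forecaster judged that the saddle point would be neither reactant-like nor product-like.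

What has to be known first is whether there is one saddle point and what it does. According to the calculation, the path has a single stage, and the saddle point carries a single imaginary frequency of 567i cm-1. Which stretch does that mode consist of? Here C6-C2 makes up 78% of the stretching of the two forming and breaking bonds in the imaginary mode, and C6-C5 makes up 22% of the stretching of the two forming and breaking bonds in the imaginary mode.

How long are the two partial bonds? The optimised reactant has C6-C2 at 1.54 Å at the reactant end of the path. The optimised saddle point has C6-C2 at 2.23 Å at the transition state. On that distance, the forecast of 2.15 Å for C6-C2 was 0.08 Å too short, which counts as a hit. The other arm of the bridge shows C6-C5 at 2.37 Å, on its way to C6-C5 at 1.55 Å at the product end of the path. The blind forecast of 2.25 Å for C6-C5 at the transition state was 0.12 Å too short, which counts as a hit.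

A length alone does not tell how much bonding is left, and so a definition is needed: bond orders are Wiberg bond orders in the IAO basis and charges are IAO charges, at B3LYP-D3(BJ)/def2-SVP. The bridge is described by a C6-C2 bond order of 0.37 at the transition state and a C6-C5 bond order of 0.29. In the frame the computed values are a C2-C8 bond order of 1.57 and a C8-C5 bond order of 1.18. Counted as progress, C6-C2 has made 61% of its change in bond order, while C6-C5 has made 30% of its change in bond order. In addition, on average the two forming and breaking bonds stand at 46% of their change in bond order. As to where the saddle point lies on the path, the blind forecast that the transition state would be central holds: the saddle point is central.

Does the migrating carbon take up charge on the way? C6 goes from a charge of 0.08 e on C6 at the reactant end of the path to a charge of -0.02 e on C6 at the transition state.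

What remains is the height, and a height needs a convention: unless something else is named, an energy here is an electronic energy at ωB97M-V/def2-TZVP on geometries from B3LYP-D3(BJ)/def2-SVP in the gas phase, and a barrier is counted from the minimum at the reactant end of the path. The two ends of the path are separated by a reaction energy of 14.0 kcal/mol in electronic energy between the minima at the two ends of the path at ωB97M-V/def2-TZVP//B3LYP-D3(BJ)/def2-SVP in the gas phase. The climb to the four-membered arrangement comes out as an 83.8 kcal/mol barrier in electronic energy above the minimum at the reactant end of the path at ωB97M-V/def2-TZVP//B3LYP-D3(BJ)/def2-SVP in the gas phase. For this quantity, the blind forecast of 50.0 kcal/mol for the barrier in electronic energy above the minimum at the reactant end of the path at ωB97M-V/def2-TZVP//B3LYP-D3(BJ)/def2-SVP in the gas phase was 33.8 kcal/mol too low.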